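Start with the bonds you have to make and break, and read them off the reaction as drawn: `C[N-:9][N+:7]#[C:4]c1ccc(F)cc1.FC(F)(F)OC[C:3]#[CH:2]>>C[n:9]1[n:7][c:4](-c2ccc(F)cc2)[cH:2][c:3]1COC(F)(F)F`. Two bonds form, C4-C2 and N9-C3, and no bond breaks. The step drawn here, read from left to right, is a 1,3-dipolar cycloaddition of a nitrile imine to an alkyne.

Now take the partners one at a time. In `C[N-:9][N+:7]#[C:4]c1ccc(F)cc1` you have a chain of three atoms, N9, N7 and C4. The drawing puts a minus sign on N9 and a plus sign on N7. N9 carries a methyl group, and C4 carries a fluorophenyl ring, with the fluorine para to the ring carbon bound to C4. N7 and C4 are joined by a triple bond as drawn. In `[CH:2]#[C:3]COC(F)(F)F` the triple bond runs between C2 and C3. C2 carries the terminal hydrogen, and C3 carries a methylene group that leads through an oxygen to the trifluoromethyl group. The labels pair C4 with C2, the carbon with the hydrogen, and N9 with C3, the carbon with the side chain.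

The drawn product `C[n:9]1[n:7][c:4](-c2ccc(F)cc2)[cH:2][c:3]1COC(F)(F)F` has a five-membered ring, with two nitrogens side by side and three carbons. Every atom of both partners is still there, and nothing leaves. Walk round the ring and you pass N9, N7, C4, C2 and C3, then N9 again. The methyl group stays on N9, the fluorophenyl ring on C4 and the side chain on C3, and C2 keeps its hydrogen. N7 carries no substituent in either structure. C4-N7 and C2-C3, triple in the partners as drawn, are ring bonds there.

For the rest you need the calculation. What follows is electronic energy at B3LYP-D3(BJ)/def2-SVP in the gas phase wherever nothing else is named, with each barrier counted from the complex of the two partners. The bond orders are of Wiberg's kind, in the IAO basis. The path has a single stage.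

How high is the barrier? The climb comes out as a 10.3 kcal/mol barrier in electronic energy above the complex of the two partners at B3LYP-D3(BJ)/def2-SVP in the gas phase. Beside it stands an 11.1 kcal/mol barrier in electronic energy above the complex of the two partners at ωB97M-V/def2-TZVP//B3LYP-D3(BJ)/def2-SVP in the gas phase.

Where does the transition state lie? At the transition state the two forming bonds stand, on average, at 15% of their change in bond order; under 40% counts as early and over 60% as late, so it is early; the per cent of the stretch measures something else, the place on the way.

Now put your eye on C4 and C2, and on N9 and C3. At 25% of the stretch of the path in which the bonds change the electronic energy at B3LYP-D3(BJ)/def2-SVP in the gas phase is 10.1 kcal/mol above the complex of the two partners, with C4-C2 at 2.24 Å (bond order 0.29), N9-C3 at 2.47 Å (0.20).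

Keep watching the same atoms, C4 and C2 on one side of the ring and N9 and C3 on the other. At 99% of that stretch the energy is -79.0 kcal/mol, with C4-C2 at 1.46 Å (bond order 1.23), N9-C3 at 1.42 Å (1.18).

The point at 99% of that stretch is not the path's end: its energy stands 27.8 kcal/mol above the minimum at the product end of the path. The calculation finds a reaction energy in electronic energy between the minima at the two ends of the path at B3LYP-D3(BJ)/def2-SVP in the gas phase that comes to -106.8 kcal/mol.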